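On seeing `C=[C:9]([N:2]=[C:1]=O)[CH3:5]>>C=[C:9]=[N:2][C:1](=O)[CH3:5]`, the forecaster pictured a methyl group carried across a three-atom unit in one elementary motion.

What changes as drawn? On the left C9 carries the methylene end, the methyl carbon C5 and N2, and N2 is joined to C1, which carries the oxygen. On the right C5 stands on C1, an acetyl group sits on N2, and C9 lies between the methylene end and N2 with a double bond on each side. C5-C1 forms and C5-C9 breaks in the same step. C9-N2 rises to a double bond and N2-C1 drops to a single bond. The oxygen stays on C1 and the methylene end stays on C9.

How hard should that shift be? The forecaster judged alkyl shifts of this sort to be difficult by nature. The forecaster reasoned that a methyl group has no lone pair and no pi system to hold two partners at once. The carbon in the bridge would then be something like a five-coordinate centre with weak support. The forecaster argued that the orbitals across the three-atom frame are unfavourable for a suprafacial shift of a saturated carbon. The lone pair on N2 and the adjacent oxygen should help only to a limited degree. The forecaster concluded that the barrier would lie in the range of concerted alkyl migrations across allylic frames.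

What should the saddle point look like? The forecaster pictured C5 shared between C9 and C1 in a bridged geometry. Both partial bonds should be stretched at that point, and the forecaster guessed a length for each. Such a bridge should be roughly symmetric, and the forecaster concluded that the transition state would be central.

What lies between the two ends of the path? The path runs in one stage, and its saddle point has a single imaginary frequency of 985i cm-1.

Where do the two bonds to the methyl carbon stand there? For the bond to be broken, the calculation gives C5-C9 at 1.51 Å at the reactant end of the path and C5-C9 at 2.00 Å at the transition state. The forecast of 2.15 Å for C5-C9 came out 0.15 Å too long, which counts as a hit.

The new bond appears in the optimised structures as C5-C1 at 1.51 Å at the product end of the path and C5-C1 at 1.84 Å at the transition state. On this distance, the forecast of 2.10 Å for C5-C1 came out 0.26 Å too long.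

How high is the climb? What follows is electronic energy at ωB97M-V/def2-TZVP on geometries from B3LYP-D3(BJ)/def2-SVP in the gas phase wherever nothing else is named, with each barrier counted from the minimum at the reactant end of the path. The computed step has a 92.3 kcal/mol barrier in electronic energy above the minimum at the reactant end of the path at ωB97M-V/def2-TZVP//B3LYP-D3(BJ)/def2-SVP in the gas phase. The blind forecast of 58.0 kcal/mol for the barrier in electronic energy above the minimum at the reactant end of the path at ωB97M-V/def2-TZVP//B3LYP-D3(BJ)/def2-SVP in the gas phase came out 34.3 kcal/mol too low.

And the two ends of the path? Beside the barrier stands a reaction energy in electronic energy between the minima at the two ends of the path at ωB97M-V/def2-TZVP//B3LYP-D3(BJ)/def2-SVP in the gas phase that comes to 20.2 kcal/mol.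

What do the atoms carry on the way up? Charges are IAO charges and bond orders are Wiberg bond orders in the IAO basis, at B3LYP-D3(BJ)/def2-SVP. The methyl carbon shows a charge of -0.40 e on C5 at the reactant end of the path and a charge of -0.55 e on C5 at the transition state. The atom it leaves has a charge of 0.13 e on C9 at the reactant end of the path and a charge of 0.31 e on C9 at the transition state. The atom it reaches has a charge of 0.50 e on C1 at the reactant end of the path and a charge of 0.50 e on C1 at the transition state.

How far have the bonds come at the saddle point? The two bonds to the methyl carbon appear as C5-C1 with a bond order of 0.54 and C5-C9 with a bond order of 0.38. In the frame the calculation has C9-N2 with a bond order of 1.36 and N2-C1 with a bond order of 1.31. C5-C1 has made 54% of its change in bond order, and C5-C9 has made 64% of its change in bond order. Of the stretching of the two forming and breaking bonds in the imaginary mode, C5-C1 makes up 53%. On average the two forming and breaking bonds stand at 59% of their change in bond order at the transition state. Concerning the place of the saddle point along the path, the blind forecast that the transition state would be central holds: the saddle point is central.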